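`C/C(CC#N)=[C:8]1\[CH2:1][C:6](=O)[O:2]1`

Two bonds have to break, C1-C6 and O2-C8, and no new bond has to be made between atoms that start unbonded: `C/C(CC#N)=[C:8]1\[CH2:1][C:6](=O)[O:2]1>>CC(CC#N)=[C:8]=[CH2:1].O=[C:6]=[O:2]`. The step drawn here, read from left to right, is a loss of carbon dioxide from a 4-alkylidene beta-lactone to an allene. The reactant holds a four-membered ring of C8, C1, C6 and O2. C8 is the ring carbon with the alkylidene double bond, and its partner outside the ring is a carbon bearing a methyl group and a cyanomethyl group. C1 is a methylene carbon between C8 and C6. C6 is the carbonyl carbon, with its own doubly bonded oxygen, and it has a single bond to the ring oxygen O2, which is also bonded to C8. Those two cuts leave two fragments. One holds C6, O2 and the carbonyl oxygen: C6-O2 rises to a double bond, giving carbon dioxide. The other holds C8 and C1: C1-C8 rises to a double bond. C8 ends up with two double bonds, one to C1 and one to the carbon with the methyl and cyanomethyl groups, and C1 is the methylene end of the allene, with its two hydrogens. The barriers told here are electronic energies, all at B3LYP-D3(BJ)/def2-SVP; no structure was relaxed in a solvent model: each such model acts on the gas-phase geometries as they are; the zero of every barrier is the reactant at its lowest located minimum. From the gas phase to a conductor-like polarizable continuum model of acetonitrile this step's barrier goes from 47.1 kcal/mol to 45.0 kcal/mol: the change of medium shifts the barrier by -2.1 kcal/mol. In the class as counted, 60 steps, the same change of medium shifts the barrier by -2.1 kcal/mol in the median, and by -3.6 kcal/mol to -0.5 kcal/mol in eight of ten; this step is one of the counted; it lies within that span. If a further step of this class is in question, to get the barrier in the conductor-like model of acetonitrile, take 2.1 kcal/mol off the one in the gas phase, the margin being 1.6 kcal/mol, the farthest that the span runs from its median; the margin speaks of the shift alone and leaves open whether the continuum model is right; with 1.6 kcal/mol of margin on 2.1 kcal/mol, eight cases of ten share the sign of the shift, while its size runs from -3.6 kcal/mol to -0.5 kcal/mol. Put to this step, the rule gives 47.1 kcal/mol less 2.1 kcal/mol, or 45.0 kcal/mol: to the tenth the barrier computed in the conductor-like model of acetonitrile; with nothing taken off the gap would be 2.1 kcal/mol.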